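`COC(=O)[C:9]1=[C:1](C2CCC2)[O:10][C:2](=[O:6])[C:7]1=[O:3]`

A cyclobutyl group sits on C1 and a methyl ester group on C9, and both carbons belong to the five-membered ring of `COC(=O)[C:9]1=[C:1](C2CCC2)[O:10][C:2](=[O:6])[C:7]1=[O:3]`. The ring runs from C1 through O10, C2, C7 and C9 back to C1. C1 and C9 share the double bond of the ring, so C1 bears the cyclobutyl group and the ring oxygen O10, while C9 bears the ester group and C7. C2 and C7 are neighbouring carbonyl carbons: C2 carries O6 and is bonded to O10, and C7 carries O3 and is bonded to C9. The reaction as drawn is `COC(=O)[C:9]1=[C:1](C2CCC2)[O:10][C:2](=[O:6])[C:7]1=[O:3]>>COC(=O)[C:9]([C:1](C1CCC1)=[O:10])=[C:7]=[O:3].[C-:2]#[O+:6]`. The step drawn here, read from left to right, is a loss of carbon monoxide from a furan-2,3-dione to an alpha-oxoketene.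

Two bonds of the ring break, O10-C2 and C2-C7, and both of them belong to C2. No bond forms between atoms that are apart in the reactant. C2 departs with O6 as carbon monoxide, `[C-:2]#[O+:6]`, and C2-O6 rises to a triple bond. The other changes lie among the atoms of the opened chain. O10-C1 rises to a double bond, which turns the former ring oxygen into the ketone oxygen on C1. C9-C1 drops to a single bond, and C7-C9 rises to a double bond. The product `COC(=O)[C:9](=[C:7]=[O:3])[C:1](=[O:10])C1CCC1` has no five-membered ring. Its new feature is the ketene unit, in which C7 is bonded only to C9 and O3, while C9 bears this unit, the ester group and the cyclobutyl ketone carbon C1.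

The geometries come from B3LYP-D3(BJ)/def2-SVP; the barriers, electronic energies in the gas phase, count from the reactant at its lowest located minimum. This step's barrier is 28.2 kcal/mol at B3LYP-D3(BJ)/def2-SVP and 27.7 kcal/mol at ωB97M-V/def2-TZVP: it moves by -0.5 kcal/mol. Eight of ten of the 219 steps of its class computed alike show a move between -2.4 kcal/mol and +0.3 kcal/mol, with a median of -0.5 kcal/mol: this step lies inside that span. Between B3LYP-D3(BJ)/def2-SVP and ωB97M-V/def2-TZVP the class's median move is small, -0.5 kcal/mol: on a next step of this class computed alike it is the allowance that counts: 1.9 kcal/mol around the barrier at B3LYP-D3(BJ)/def2-SVP with the median added, as in eight of ten or more of these steps. For this step the sum is 27.7 kcal/mol and the barrier at ωB97M-V/def2-TZVP 27.7 kcal/mol: 0.0 kcal/mol apart, within the allowance.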